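Here on the board is our step, `Fc1cccc([N:3]=[N+:9]=[N-:7])c1.CO/[CH:6]=[CH:2]/C=O>>CO[C@H:6]1[N:3](c2cccc(F)c2)[N:9]=[N:7][C@@H:2]1C=O`, and the bonds to be made are N3-C6 and N7-C2. N3-N9 drops to a single bond, and C6-C2 drops to a single bond. The new ring holds C6, N3, N9, N7 and C2, five atoms in all, with the aryl ring on N3, the methoxy group on C6 and the aldehyde group on C2.

As drawn, from left to right, this step is a 1,3-dipolar cycloaddition of an azide to an alkene.

Two molecules have to reach one saddle point, and we want to know how high it stands. What number do we call the barrier? Which kind of energy do we quote, and from which zero do we count?

Let us fix our terms at the outset: the level is ωB97M-V/def2-TZVP//B3LYP-D3(BJ)/def2-SVP in the gas phase, the energies are given in electronic energy and a barrier is counted from the separated molecules, unless something else is named. On those terms, we write down a barrier that comes to 20.1 kcal/mol above the separated molecules, in electronic energy at ωB97M-V/def2-TZVP//B3LYP-D3(BJ)/def2-SVP in the gas phase.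

Now we walk along the kinds of energy, one at a time. Zero-point energy comes in next, and the calculation gives a barrier that comes to 20.8 kcal/mol above the separated molecules, in electronic energy with zero-point energy at ωB97M-V/def2-TZVP//B3LYP-D3(BJ)/def2-SVP in the gas phase. With enthalpy we have a barrier that comes to 20.5 kcal/mol above the separated molecules, in enthalpy at ωB97M-V/def2-TZVP//B3LYP-D3(BJ)/def2-SVP in the gas phase. Free energy brings a barrier that comes to 33.3 kcal/mol above the separated molecules, in free energy (harmonic, 1 atm) at ωB97M-V/def2-TZVP//B3LYP-D3(BJ)/def2-SVP in the gas phase. Treating the low modes after Grimme, we arrive at a barrier that comes to 34.5 kcal/mol above the separated molecules, in free energy (low modes after Grimme, 1 atm) at ωB97M-V/def2-TZVP//B3LYP-D3(BJ)/def2-SVP in the gas phase.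

The standard state of a free energy is the reference concentration of each dissolved species to which that free energy refers. Returning to the harmonic treatment on this footing, we note a barrier that comes to 31.4 kcal/mol above the separated molecules, in free energy (harmonic, 1 M) at ωB97M-V/def2-TZVP//B3LYP-D3(BJ)/def2-SVP in the gas phase. With the Grimme low modes we note a barrier that comes to 32.6 kcal/mol above the separated molecules, in free energy (low modes after Grimme, 1 M) at ωB97M-V/def2-TZVP//B3LYP-D3(BJ)/def2-SVP in the gas phase.

So far every count begins at the separated molecules. The minimum at the reactant end of the path is a starting point of its own, the complex of the two partners. How far apart do the two zeros lie? Counted from the complex of the two partners the barrier in electronic energy at B3LYP-D3(BJ)/def2-SVP in the gas phase is 7.6 kcal/mol higher than counted from the separated molecules. Keep basis-set superposition in mind: with a double-zeta basis, partners that sit close use each other's basis functions, so the complex and the saddle point both come out a few kcal/mol too low relative to the separated molecules. Back on our home footing, we write a barrier that comes to 25.0 kcal/mol above the complex of the two partners, in electronic energy at ωB97M-V/def2-TZVP//B3LYP-D3(BJ)/def2-SVP in the gas phase. The molar free energy from this zero carries a barrier that comes to 26.7 kcal/mol above the complex of the two partners, in free energy (harmonic, 1 M) at ωB97M-V/def2-TZVP//B3LYP-D3(BJ)/def2-SVP in the gas phase.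

Where does the step lead? The path has a reaction energy that comes to -12.7 kcal/mol between the minima at the two ends of the path, in electronic energy at B3LYP-D3(BJ)/def2-SVP in the gas phase. The step has a reaction energy that comes to -19.8 kcal/mol between the minima at the two ends of the path, in electronic energy at ωB97M-V/def2-TZVP//B3LYP-D3(BJ)/def2-SVP in the gas phase.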